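What did the forecaster have in hand, and what was missing? It had the two drawn structures, the list of the bonds that change, and the question; it had no energy, no distance and no bond order. The reactant `O=[C:7]1[CH:1]=[N:6][C:5](=O)[CH2:4][NH:2]1` is a ring of six atoms with a carbonyl group at C7, a second carbonyl group at C5, an imine nitrogen N6 and a methylene group C4 next to N2. The product `[O-]/[C:7](=[CH:1]/[N+:6]#[C:5][O-])[NH+:2]=[CH2:4]` is an open chain with four formal charges. Only one bond is cut: C4-C5 breaks. No bond is made in return. As drawn, C4-N2 rises to a double bond, C7-C1 rises to a double bond and C5-N6 rises to a triple bond, while C1-N6 drops to a single bond, as do the carbonyl bonds at C5 and C7.

From this the forecaster reasoned toward three guesses. The forecaster pictured N2 lending its lone pair to C4 as C4 pulls away from C5, and it thought that the electrons of the breaking bond would be pushed through N6 onto the C5 end. The forecaster argued that separated charges would find no stabilisation without a solvent, so the open chain should lie high above the neutral ring. It reasoned that C4-C5 would have to be stretched a long way before N2 could conjugate into C4. The forecaster concluded that the saddle point should lie toward the product side. It thought that a carbon-carbon single bond in such a ring would not break easily, and it expected a very large activation for a cleavage with nothing formed in exchange.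

What has to be known first? Whether the opening is one event at all. In the calculation the path runs in one stage, and the saddle point carries a single imaginary frequency of 460i cm-1. The reacting atoms form a ring of six atoms there.

How long is the breaking bond? The optimised structures have C4-C5 at 1.53 Å at the reactant end of the path and C4-C5 at 2.31 Å at the transition state. On that distance, the forecast of 2.20 Å for C4-C5 came out 0.11 Å too short, which counts as a hit.

A distance alone does not tell what remains of a bond, and a bonding measure is needed; here bond orders are Wiberg bond orders in the IAO basis and charges are IAO charges, at B3LYP-D3(BJ)/def2-SVP. The cut bond keeps a bond order of 0.24 for C4-C5 at the transition state, and C4-C5 has covered 77% of the way to its product bond order. What of the bonds that only shift? Around N2 the calculation finds a bond order of 1.42 for C4-N2 and a bond order of 0.96 for N2-C7. Around N6 stand a bond order of 1.70 for C5-N6 and a bond order of 1.35 for C1-N6, and the remaining link of the chain has a bond order of 1.17 for C7-C1. Where on the path does the saddle point then sit? The blind forecast that the transition state would be late holds: the saddle point is late.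

Does charge move between the two ends of the cut bond? The methylene carbon is C4 with a charge of -0.20 e at the reactant end of the path and C4 with a charge of -0.20 e at the transition state. Its former partner is C5 with a charge of 0.44 e at the reactant end of the path and C5 with a charge of 0.43 e at the transition state.

Now the energies, and a convention comes before them: the level is ωB97M-V/def2-TZVP//B3LYP-D3(BJ)/def2-SVP in the gas phase and the energies are given in electronic energy, unless something else is named; a barrier is counted from the minimum at the reactant end of the path. How high does the open chain lie? The computed answer is a reaction energy of 47.3 kcal/mol in electronic energy between the minima at the two ends of the path at ωB97M-V/def2-TZVP//B3LYP-D3(BJ)/def2-SVP in the gas phase. How high is the climb, and how does it depend on the method? On the geometries optimised at B3LYP-D3(BJ)/def2-SVP, the saddle point's and those of the minima on both sides, the barrier in electronic energy above the minimum at the reactant end of the path in the gas phase comes to 49.2 kcal/mol at B3LYP-D3(BJ)/def2-SVP, 56.6 kcal/mol at M06-2X/def2-TZVP and 60.6 kcal/mol at ωB97M-V/def2-TZVP. For the height of the climb, the blind forecast of 60.0 kcal/mol for the barrier in electronic energy above the minimum at the reactant end of the path at ωB97M-V/def2-TZVP//B3LYP-D3(BJ)/def2-SVP in the gas phase came out 0.6 kcal/mol too low, which counts as a hit.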